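`NC[CH:8]([OH:6])[CH3:7].[H]/[N:3]=[N:4]/[H]`

Start at C8, the alcohol carbon of `NC[CH:8]([OH:6])[CH3:7]`. It carries the hydroxyl group, made up of O6 and its hydrogen H6, and it carries the methyl group C7. It also keeps one hydrogen of its own, and its other carbon neighbour is a methylene bearing an amino group. The other partner, `[H]/[N:3]=[N:4]/[H]`, is simply two nitrogens, N3 and N4, joined by a double bond, with one hydrogen on each.

Drawn as a single step, the reaction is `NC[CH:8]([OH:6])[CH3:7].[H]/[N:3]=[N:4]/[H]>>[NH2:3][NH:4][CH3:7].NC[CH:8]=[O:6]`.

Read the labels across the arrow. H6 leaves O6 and ends up on N3. The methyl carbon C7 leaves C8 and ends up on N4. N3-H6 forms, C7-N4 forms, O6-H6 breaks and C8-C7 breaks. C8-O6 rises to a double bond, and N4-N3 drops to a single bond. C8 ends as the aldehyde carbon of `NCC=O`, and N4 ends as the methylated nitrogen of `CNN`. The amino group sits on the neighbouring carbon, and its bonds stay as drawn on both sides. At the transition state the reacting atoms form a ring of six atoms.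

From the structures one would expect a hydrogen to pass easily through such a cyclic arrangement. The forecaster mistakenly assumed that a methyl carbon would have to invert on the way across, though such a ring allows transfer with retention, and expected that inversion to be very costly. The forecaster argued that the forming carbonyl and the nitrogen partner would only temper that cost. The hydroxyl hydrogen should start toward N3 first, since that motion would be cheap. The forecaster reasoned that negative character building on oxygen would loosen C8-C7. The expensive carbon transfer would then govern the transition state. The forecaster pictured C7-N4 only partly formed at that point, with the hydrogen largely on N3 and the carbonyl nearly developed. Such a structure would count as a late transition state. It expected two distinguishable stages along the path, with hydrogen transfer preceding carbon transfer.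

Now to the path. The level is B3LYP-D3(BJ)/def2-SVP in the gas phase and the energies are given in electronic energy, unless something else is named; a barrier is counted from the complex of the two partners. By bond order is meant the Wiberg bond order in the IAO basis.

Four bonds are worth watching from here on: N3-H6 and C7-N4 on the forming side, O6-H6 and C8-C7 on the breaking side. Take the molecule close to the reactant end of the path and look at where H6 and C7 stand between their old and new partners. 2% into the stretch of the path in which the bonds change, the electronic energy at B3LYP-D3(BJ)/def2-SVP in the gas phase stands at 17.9 kcal/mol above the complex of the two partners; N3-H6 is 1.60 Å long (bond order 0.18), C7-N4 is 2.60 Å long (0.03), O6-H6 is 0.99 Å long (0.71), C8-C7 is 1.61 Å long (0.98).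

What to watch next is how far H6 has gone over to N3 and how far C7 has gone over to N4. Where on the path does the top of the climb lie, and what does it cost? The transition state comes at 45% of the stretch of the path in which the bonds change. The summit comes out as a barrier of 64.6 kcal/mol in electronic energy above the complex of the two partners at B3LYP-D3(BJ)/def2-SVP in the gas phase. Beside it stands a barrier of 75.1 kcal/mol in electronic energy above the complex of the two partners at ωB97M-V/def2-TZVP//B3LYP-D3(BJ)/def2-SVP in the gas phase. On the height of the climb, the blind forecast of 52.0 kcal/mol for the barrier in electronic energy above the complex of the two partners at B3LYP-D3(BJ)/def2-SVP in the gas phase was 12.6 kcal/mol too low.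

Now look at how the four bonds sit at that summit, one pair at a time. At the transition state, O6-H6 and N3-H6 are about equally far along. O6-H6 is further along than C8-C7 at the transition state, and at the transition state, C8-C7 is further along than C7-N4. At the transition state, C7-N4 is less advanced than N3-H6. The blind forecast that the transition state would be late holds: judged by how far the bond changes have come, the transition state is late.

Do the bonds change together or one after the other? For each bond, ask at what point on the path its change is midway. O6-H6 reaches half of its change at 34% of the stretch of the path in which the bonds change, and N3-H6 reaches half of its change at 34% of that stretch. On the carbon side, C8-C7 reaches half of its change at 43% of that stretch, and C7-N4 reaches half of its change at 55% of that stretch. Along the path C7-N4 lags behind N3-H6. As to sequence, the blind forecast that O6-H6 would change before C7-N4 along the path holds: along the path C7-N4 lags behind O6-H6. The forecast that the path would run in two stages does not hold: along the path the bonds change in one stage.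

One more look at the same four bonds, just past the summit. 51% into the stretch of the path in which the bonds change, the electronic energy at B3LYP-D3(BJ)/def2-SVP in the gas phase stands at 63.9 kcal/mol above the complex of the two partners; N3-H6 is 1.05 Å long (bond order 0.76), C7-N4 is 2.26 Å long (0.45), O6-H6 is 1.59 Å long (0.13), C8-C7 is 2.24 Å long (0.35). The point at 51% of that stretch is not the path's end: its energy stands 64.8 kcal/mol above the minimum at the product end of the path. The whole step has a -0.9 kcal/mol reaction energy in electronic energy between the minima at the two ends of the path at B3LYP-D3(BJ)/def2-SVP in the gas phase.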